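I start with what the forecaster could see. It had the structures, the bonds that change, the level, the medium and the question. It had no number from the calculation. I take the same view and read the step as drawn: `C1C[N+:7]([O-:9])=[CH:4]C1.COCC[C:1]#[CH:6]>>COCC[C:1]1=[CH:6][O:9][N:7]2CCC[C@H:4]21`.

The step drawn here, read from left to right, is a 1,3-dipolar cycloaddition of a nitrone to an alkyne.

Partner A is `[O-:9][N+:7]1=[CH:4]CCC1`, which bears C4, N7 and O9, and partner B is `[CH:6]#[C:1]CCOC`, which bears C1 and C6.

I read the structures. Partner A is a five-membered ring. N7 carries O9 and has a double bond to C4. Partner B has a triple bond between C1 and C6. C6 is the terminal carbon, and C1 bears the methoxyethyl chain. C4-C1 forms and O9-C6 forms, so a new five-membered ring closes. C4-N7 drops to a single bond, and C1-C6 drops to a double bond.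

Now the forecaster's line of thought. The forecaster reasoned that no bond would break. It expected a strongly exothermic step. It judged the chain on C1 to be only weakly activating. It expected that chain to do little for the barrier. The forecaster reasoned that a linear alkyne and a planar nitrone would keep both forming distances long. It expected the carbon-oxygen contact to be the longer of the two. It concluded that the exothermicity and the long distances should mark an early transition state.

Now I go to the calculation and commit to one item at a time. The optimised saddle point has a single imaginary frequency of 419i cm-1. I begin with the carbon-carbon contact, which comes out as a C4-C1 distance of 2.20 Å at the transition state. The forecast of 2.20 Å for C4-C1 is exactly the calculated value and counts as a hit.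

I move to the oxygen side. Here the structure has an O9-C6 distance of 2.06 Å. The forecast of 2.32 Å for O9-C6 is 0.26 Å longer than the calculated value. The guess that the carbon-oxygen contact would be the longer of the two does not hold.

Where do these contacts end up? The path closes with a C4-C1 distance of 1.51 Å at the product end of the path and an O9-C6 distance of 1.35 Å.

Next I want the height of the pass. Unless the sentence names something else, read every energy as electronic energy at ωB97M-V/def2-TZVP on geometries from B3LYP-D3(BJ)/def2-SVP in the gas phase and every barrier as measured from the separated molecules. Level after level on the same structures (the saddle point and the minima on both sides, from B3LYP-D3(BJ)/def2-SVP), the barrier in electronic energy above the separated molecules in the gas phase reads 11.4 kcal/mol at B3LYP-D3(BJ)/def2-SVP, 19.4 kcal/mol at B3LYP/6-31G(d), 11.0 kcal/mol at B3LYP-D3(BJ)/6-31G(d), 13.3 kcal/mol at M06-2X/6-31G(d) and 16.8 kcal/mol at ωB97M-V/def2-TZVP. The blind forecast of 16.0 kcal/mol for the barrier in electronic energy above the separated molecules at ωB97M-V/def2-TZVP//B3LYP-D3(BJ)/def2-SVP in the gas phase lies 0.8 kcal/mol under the calculated value and counts as a hit.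

What does deforming each molecule cost? Partner A needs 13.6 kcal/mol of electronic energy to distort partner A into its transition-state shape at B3LYP-D3(BJ)/def2-SVP in the gas phase. Partner B needs 12.7 kcal/mol of electronic energy to distort partner B into its transition-state shape at B3LYP-D3(BJ)/def2-SVP in the gas phase. Their contact brings an electronic interaction energy of -15.0 kcal/mol between the two distorted partners at the transition state at B3LYP-D3(BJ)/def2-SVP in the gas phase.

Then I look at the orbitals. The gap from the HOMO of partner A to the LUMO of partner B at B3LYP-D3(BJ)/def2-SVP, 6.7 eV, is larger than the gap from the HOMO of partner B to the LUMO of partner A at B3LYP-D3(BJ)/def2-SVP, 6.4 eV.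

I also want the overall energy of the step. The calculation assigns it a -48.2 kcal/mol reaction energy in electronic energy between the separate, relaxed molecules of the two sides at ωB97M-V/def2-TZVP//B3LYP-D3(BJ)/def2-SVP in the gas phase.

My final question concerns the state of the bonds. The charges are IAO charges and the bond orders are of Wiberg's kind, in the IAO basis, at B3LYP-D3(BJ)/def2-SVP. The saddle point carries C4-C1 with a bond order of 0.34 at the transition state and O9-C6 with a bond order of 0.35. Beside them stand C4-N7 with a bond order of 1.36, C1-C6 with a bond order of 2.47 and O9-N7 with a bond order of 1.23. On the charges, partner A has given up 0.06 e of charge at the transition state, and partner B has taken up 0.06 e of charge at the transition state. C4-C1 has covered 34% of the way to its product bond order at the transition state, and O9-C6 has covered 31% of the way to its product bond order. On average the two forming bonds stand at 33% of their change in bond order. The pair shows a synchronicity of 0.95 at the transition state. Along the path the bonds change in one stage.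

The blind forecast that the transition state would be early holds: this is an early transition state.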